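`[H]/N=C\[CH:6](O)/[C-:10]=[O+:4]\[H]` goes up on the left of the board as the starting structure of the first reaction, and `[H]/N=C/[C:5](N)([C-:1]=[NH2+:11])[C:7](C)=O` goes up on the right as the starting structure of the second reaction.

We read the left-hand molecule from its nitrogen end. There is an imine group, a nitrogen with one hydrogen doubly bonded to a carbon that carries one hydrogen of its own, and that carbon is joined to C6. C6 is a saturated carbon with four different neighbours: the imine carbon, a hydroxyl group, the hydrogen H6, and C10. C10 is drawn with a negative formal charge and just two neighbours, C6 and O4. O4 is doubly bonded to C10, holds one hydrogen, and is drawn with the positive formal charge. We count the bonds to hydrogen while we are here: one on the imine nitrogen, one on the imine carbon, one in the hydroxyl group on C6, one on O4, and the one from C6 to H6, five in the whole molecule.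

Now we write the first reaction out in full: `[H]/N=C\[CH:6](O)/[C-:10]=[O+:4]\[H]>>[H]/N=C\[C:6](O)=[CH:10]/[OH:4]`. C6-H6 breaks and C10-H6 forms: the hydrogen goes from one carbon to the carbon next door. C6-C10 rises to a double bond, and C10-O4 drops to a single bond. At the saddle point C6, C10 and H6 make a ring of three, and O4 stands outside that ring. At the end both formal charges are gone: O4 is an ordinary hydroxyl oxygen, C10 carries the former H6, and two hydroxyl groups sit on the two ends of a new carbon-carbon double bond that is joined to the untouched imine group.

The right-hand molecule opens with the same kind of imine group, and its carbon is joined to C5. C5 holds four heavy-atom neighbours and no hydrogen: the imine carbon, an amino group, C1, and C7. C7 is the carbonyl carbon of an acetyl group, with a methyl group and a doubly bonded oxygen on it. C1 is drawn with a negative formal charge and two neighbours, C5 and N11. N11 is doubly bonded to C1, holds two hydrogens, and is drawn with the positive formal charge. Again we count the bonds to hydrogen: one on the imine nitrogen, one on the imine carbon, two in the amino group on C5, two on N11, and three in the methyl group, nine in the whole molecule.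

The second reaction in full is `[H]/N=C/[C:5](N)([C-:1]=[NH2+:11])[C:7](C)=O>>[H]/N=C/[C:5](N)=[C:1](\[C:7](C)=O)[NH2:11]`. C7-C5 breaks and C1-C7 forms: the whole acetyl group goes from C5 to the neighbouring C1. C1-C5 rises to a double bond, and C1-N11 drops to a single bond. At the saddle point C5, C1 and C7 make a ring of three, and N11 stands outside it. At the end the formal charges are gone, N11 is a plain amino nitrogen, C1 carries the acetyl group, and two amino groups sit on the two ends of a new carbon-carbon double bond next to the imine group.

We step back from the board. In each molecule a carbon drawn with a negative charge sits between a saturated carbon and a positively drawn heteroatom. In each, something leaves the saturated carbon for that neighbour, the bond between the two carbons turns double, and the bond to the heteroatom turns single. Each keeps its imine group untouched. The two differ in much else. The heteroatom is oxygen on the left and nitrogen on the right, the group that stays on the saturated carbon is hydroxyl on the left and amino on the right, and the right-hand molecule brings a methyl group and a carbonyl oxygen of its own. What migrates is a single atom on the left and a group of several atoms on the right.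

Reading the two drawings side by side, in the first reaction a hydrogen is among the atoms whose bonds form or break, in the second reaction none is; both start from one molecule and end as one.

Each barrier is counted from the minimum at the reactant end of the path; all stand at ωB97M-V/def2-TZVP on geometries from B3LYP-D3(BJ)/def2-SVP in the gas phase. A frequency calculation at B3LYP-D3(BJ)/def2-SVP gives the zero-point and thermal terms; the temperature is 298.15 K. For the first reaction, in kcal/mol: 19.8 in electronic energy, 17.8 with zero-point energy, 17.5 as an enthalpy, 18.1 as a free energy (harmonic, 1 atm), 18.0 as a free energy (low modes after Grimme, 1 M). For the second reaction, in kcal/mol: 19.1 in electronic energy, 18.1 with zero-point energy, 17.9 as an enthalpy, 18.8 as a free energy (harmonic, 1 atm), 18.4 as a free energy (low modes after Grimme, 1 M). From 1 atm to 1 M neither free-energy barrier moves: in each reaction one species becomes one saddle point. Apart from the standard state, the last step moves the first reaction's barrier by about 0.0 and the second's by about -0.4 kcal/mol: the low modes' treatment after Grimme.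

For the hydrogen shift and the acetyl shift, the calculation finds that in electronic energy and in free energy (low modes after Grimme, 1 M) alike the two barriers lie within 1.0 kcal/mol of each other. H6 travels from one carbon to its neighbour, and the computed reactions of that kind say that among the 830 reactions from one molecule, where a hydrogen goes from carbon to carbon, the zero-point step has a median of -3.7 and its first and last tenth at -5.2 and -2.7 kcal/mol: the first reaction's, -2.0 kcal/mol, lies above the last. The acetyl carbon C7 travels likewise within a ring of three, and among the 665 reactions from one molecule with no hydrogen among the atoms whose bonds form or break, whose changing bonds close a ring of three, the zero-point step has a median of -1.8 and its first and last tenth at -2.6 and -1.0 kcal/mol: the second reaction's, -1.0 kcal/mol, lies just at the last of these two tenths. With hydrogen moving on the left of the board and carbon on the right, the computed result is that adding zero-point energy moves the first reaction's barrier by -2.0 and the second reaction's by -1.0 kcal/mol: the first reaction's step is the lower by 1.0 kcal/mol. Bonds to hydrogen we have already counted off the drawings, and above 2,500 cm-1 the first reaction has five modes in the reactant and four at the saddle point, the second nine and nine; in both the first count equals the number of bonds to hydrogen atoms. Keeping an eye on C6-H6, the one bond to hydrogen that breaks on our board, we see that the modes above 2,500 cm-1 move the first reaction's barrier by -3.8 and the second's by +0.6 kcal/mol: the first reaction's part is the lower by 4.4 kcal/mol; all other modes together move the first's by +1.8 and the second's by -1.6 kcal/mol. Across computed pairs built like ours, one with a migrating hydrogen and one with a migrating carbon group, the zero-point step is the lower where a hydrogen is among the atoms whose bonds form or break, as in 79 of 100 pairs of this kind. The modes above 2,500 cm-1 are the stretches of the bonds to hydrogen; in the first reaction the one such bond that breaks has no stretch of that kind at the saddle point: it has become the motion over the barrier, which carries no zero-point energy: so the first reaction's barrier with zero-point energy falls.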